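What happens in the step `C[CH:2]=[CH2:7].[H]/N=C(/C)[CH:4](C)[NH2:1]>>[H]/N=C(C)\[C:4](C)=[N:1]\[H].C[CH2:2][CH3:7]`, and what do two kinds of calculation on one set of geometries give for its barrier beside the other steps of its class?

C2-H4 and C7-H1 have to form, H4-C4 and H1-N1 have to break, C4-N1 rises to a double bond and C2-C7 drops to a single bond. Two carbon-hydrogen bonds form, a carbon-hydrogen bond breaks, a hydrogen-nitrogen bond breaks, a carbon-nitrogen single bond becomes a double bond and a carbon-carbon double bond becomes a single bond: this pattern the step shares with the other members of its class, steps that start from two molecules, all from a public data set, all recomputed alike. The class takes in which changing bonds share an atom and leaves out all else in a structure; in size the members go up to 10 non-hydrogen atoms.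

One reactant is propene: C2 bears a methyl group and one hydrogen, and C7 is the methylene end of the double bond. The other is an open chain of four carbons with an amino group and an imine group on neighbouring carbons. C4 bears the amino nitrogen N1, a methyl group, H4 and the imine carbon, which in turn bears a second methyl group and a nitrogen with one hydrogen. N1 bears H1 and a second hydrogen. At the saddle point C2, H4, C4, N1, H1 and C7 make up a ring of six atoms. New in the products are propane, with the former H4 on C2 and the former H1 on C7, and a chain with two neighbouring imine groups, in which C4 is doubly bonded to N1 and N1 bears one hydrogen.

Gas phase, electronic energies, barriers from the separated molecules; the geometries come from B3LYP-D3(BJ)/def2-SVP. This step's barrier is 40.6 kcal/mol at M06-2X/def2-TZVP and 41.7 kcal/mol at ωB97M-V/def2-TZVP: it moves by +1.1 kcal/mol. In its class, 62 steps computed alike, the same change comes to +0.6 kcal/mol in the median and to between -0.1 kcal/mol and +1.1 kcal/mol in eight of ten: this step lies at the upper edge of that span. A median move of +0.6 kcal/mol is less than the scatter around it: the allowance counts for more than the median; for a next step of this class computed alike, add the class's median to its barrier at M06-2X/def2-TZVP and allow 0.7 kcal/mol either way for the barrier at ωB97M-V/def2-TZVP: of the steps counted, eight of ten or more bear that out. With nothing added this step's barriers at M06-2X/def2-TZVP and at ωB97M-V/def2-TZVP lie 1.1 kcal/mol apart; adding the median gives 41.2 kcal/mol and leaves 0.5 kcal/mol: within the allowance. This step is itself among the 62 steps counted.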